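In `Br[c:1]1[cH:8][cH:7]o[cH:9]1` a bromine atom sits on C1, between C8 and C9, and the ring oxygen joins C7 and C9. In `c1csc([CH:6]=[O:4])c1` the carbonyl carbon C6 bears a thiophene ring and is double-bonded to O4. The product `Br[C:1]1=[CH:8][C@H:7]2O[C@@H:9]1[O:4][C@H:6]2c1cccs1` shows what must happen: C7-C6 forms and C9-O4 forms, while C8-C1 rises to a double bond. C7-C8 drops to a single bond, C1-C9 drops to a single bond, and C6-O4 drops to a single bond. At the transition state the reacting atoms form a ring of six atoms, and the path treated is the endo one.

The forecaster reasoned that the furan ring would have to give up its cyclic stabilisation before the new bonds could repay the cost. It thought that the bromine on C1 would change little. The forecaster argued that the link between the carbonyl group and the thiophene ring would blunt C6 as an electrophile, and that this link would be partly disturbed as C6 pyramidalises. Oxygen was thought to be a weak terminus for bonding to C9. From this the forecaster concluded that the climb should lie above that of the ordinary all-carbon case. For the reaction energy the forecaster expected the gain from the new sigma bonds to be largely cancelled by what furan, the conjugated carbonyl group and the bicyclic skeleton give up.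

For the energies, what follows is electronic energy at ωB97M-V/def2-TZVP on geometries from B3LYP-D3(BJ)/def2-SVP in the gas phase wherever nothing else is named, with each barrier counted from the separated molecules. The saddle point then stands at a barrier in electronic energy above the separated molecules at ωB97M-V/def2-TZVP//B3LYP-D3(BJ)/def2-SVP in the gas phase that comes to 26.5 kcal/mol. The blind forecast of 31.0 kcal/mol for the barrier in electronic energy above the separated molecules at ωB97M-V/def2-TZVP//B3LYP-D3(BJ)/def2-SVP in the gas phase was 4.5 kcal/mol too high. On the balance between the two sides, the blind forecast of -4.0 kcal/mol for the reaction energy in electronic energy between the separate, relaxed molecules of the two sides at ωB97M-V/def2-TZVP//B3LYP-D3(BJ)/def2-SVP in the gas phase was 7.1 kcal/mol too low.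

The same saddle point can be quoted in other kinds of energy. With vibrations included, going from electronic energy to electronic energy with zero-point energy at B3LYP-D3(BJ)/def2-SVP in the gas phase raises the barrier, counted from the separated molecules, by 1.2 kcal/mol. Next, going from electronic energy to enthalpy at B3LYP-D3(BJ)/def2-SVP in the gas phase moves the barrier, counted from the separated molecules, by 0.7 kcal/mol, which counts as about the same. For the free energy, going from electronic energy to free energy (harmonic, 1 atm) at B3LYP-D3(BJ)/def2-SVP in the gas phase raises the barrier, counted from the separated molecules, by 14.3 kcal/mol. In the treatment of low modes after Grimme, the entropy of each vibration lies between that of a harmonic oscillator and that of a free rotor, closer to the rotor the softer the vibration, while zero-point energy and enthalpy stay harmonic. With it, the calculation yields a barrier in free energy (low modes after Grimme, 1 atm) above the separated molecules at ωB97M-V/def2-TZVP//B3LYP-D3(BJ)/def2-SVP in the gas phase that comes to 41.8 kcal/mol. Changing the standard state of the harmonic value leads to a barrier in free energy (harmonic, 1 M) above the separated molecules at ωB97M-V/def2-TZVP//B3LYP-D3(BJ)/def2-SVP in the gas phase that comes to 38.9 kcal/mol.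

The level of theory remains: on the geometries optimised at B3LYP-D3(BJ)/def2-SVP, the saddle point's and those of the minima on both sides, the barrier in electronic energy above the separated molecules in the gas phase comes to 25.9 kcal/mol at B3LYP-D3(BJ)/def2-SVP, 25.0 kcal/mol at B3LYP-D3(BJ)/6-31G(d), 27.5 kcal/mol at M06-2X/def2-TZVP, 24.1 kcal/mol at PBE0-D3(BJ)/def2-TZVP and 26.5 kcal/mol at ωB97M-V/def2-TZVP. Among the shifts, set against B3LYP-D3(BJ)/def2-SVP, M06-2X/def2-TZVP//B3LYP-D3(BJ)/def2-SVP raises the barrier, counted from the separated molecules, by 1.6 kcal/mol, both in electronic energy in the gas phase. By contrast, set against B3LYP-D3(BJ)/def2-SVP, PBE0-D3(BJ)/def2-TZVP//B3LYP-D3(BJ)/def2-SVP lowers the barrier, counted from the separated molecules, by 1.7 kcal/mol, both in electronic energy in the gas phase.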